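In `[H]/[C-:2]=[N+:8](\N)C=C` the reacting carbon C2 carries one hydrogen and a formal negative charge, and its other neighbour is N8, joined to it by a double bond. N8 bears the formal positive charge and two substituents besides: an amino group, attached through nitrogen, and a vinyl group, attached through carbon. The two formal charges sit on adjacent atoms and cancel, leaving the molecule neutral as drawn. The other molecule, `C#[CH:7]`, is ethyne: C7 carries H7 and is tied by a triple bond to a second carbon, which has a hydrogen of its own and bears no label. The step as drawn is `[H]/[C-:2]=[N+:8](\N)C=C.C#[CH:7]>>C#[C:7][CH2:2][N:8](N)C=C`. Steps of two public data sets, computed anew, with the same pattern of forming, breaking and order-changing bonds between the same elements make up its class.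

Four bonds change, and each of them ends at C2 or C7. C2-H7 forms and C2-C7 forms, while C7-H7 breaks, so that H7 passes from the alkyne carbon to the carbon bound to nitrogen. In the same step C2-N8 drops to a single bond. Three of the four changing bonds meet at C2. At the saddle point three of the four named atoms, C2, C7 and H7, form a ring, and C2-N8 lies outside it. The amino group and the vinyl group stay on N8 as drawn, and the unlabelled carbon of ethyne keeps its hydrogen and its triple bond to C7. What is new in the product, `C#[C:7][CH2:2][N:8](N)C=C`, is the carbon-carbon single bond C2-C7 and the second hydrogen on C2: C2 is now a methylene carbon between C7 and N8, C7 carries C2 in place of H7, and N8 is a neutral nitrogen with three single bonds.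

Geometries from B3LYP-D3(BJ)/def2-SVP; on them electronic energies in the gas phase, barriers from the separated molecules. The barrier of this step: 18.5 kcal/mol at B3LYP/def2-SVP; 14.9 kcal/mol at B3LYP-D3(BJ)/def2-SVP; the move, -3.6 kcal/mol. Of its class 48 steps are computed alike: for them that move has a median of -4.5 kcal/mol, and eight of ten lie between -6.2 kcal/mol and -3.6 kcal/mol: this step lies at the upper edge of that span. Add the class's median to a barrier at B3LYP/def2-SVP: in eight of ten or more of these steps the sum lay within 1.7 kcal/mol of the barrier at B3LYP-D3(BJ)/def2-SVP; on a next step of the class allow for as much. For this step too the sum came within the allowance: 14.0 kcal/mol, 0.9 kcal/mol from its barrier at B3LYP-D3(BJ)/def2-SVP; taken as it is, the barrier at B3LYP/def2-SVP misses that at B3LYP-D3(BJ)/def2-SVP by 3.6 kcal/mol; this step is one of the 48 steps counted.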